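The bonds to be made in `Cl[C:9]#[N+:7][O-:4].CC[C:5]#[C:6]C(=O)OC>>CC[c:5]1[c:9](Cl)[n:7][o:4][c:6]1C(=O)OC` are C9-C5 and O4-C6, and the drawing breaks no bond outright.

The step drawn here, read from left to right, is a 1,3-dipolar cycloaddition of a nitrile oxide to an alkyne.

The nitrile oxide `[O-:4][N+:7]#[C:9]Cl` has its chlorine on C9; C9 is triple-bonded to N7, which bears the formal plus charge, and O4, single-bonded to N7, bears the formal minus charge. Its partner `CC[C:5]#[C:6]C(=O)OC` is an alkyne with an ethyl group on C5 and a methyl ester group on C6, and neither alkyne carbon carries a hydrogen. Of the two orientations open to these partners, the one drawn places the ester-bearing C6 on oxygen and the ethyl-bearing C5 on the chlorine-bearing carbon. The product `CC[c:5]1[c:9](Cl)[n:7][o:4][c:6]1C(=O)OC` is an isoxazole, a five-membered ring that runs O4, N7, C9, C5, C6. The nitrile oxide gives three of these ring atoms and the alkyne gives two. C9-N7 and C5-C6, triple bonds in the reactants, are ring bonds in the product, and both formal charges are gone.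

The level is B3LYP-D3(BJ)/def2-SVP throughout, and the kind of energy is electronic; a solvent model enters by single points alone, on the geometries optimised in the gas phase; the zero of every barrier is the separated molecules. For this step the calculation gives a barrier of 6.1 kcal/mol in the gas phase and of 7.6 kcal/mol in a conductor-like polarizable continuum model of acetonitrile, and the shift is +1.5 kcal/mol. Taking the 285 counted steps of the class together, the shift of the barrier has +2.0 kcal/mol as its median and +1.1 kcal/mol to +2.9 kcal/mol as the span of eight in ten; this step, itself counted, lies within that span. With a further step of the class in view, add 2.0 kcal/mol to its barrier in the gas phase to estimate the one in the conductor-like model of acetonitrile, in most cases within 0.9 kcal/mol (so far does the span reach from its median); the margin is on the shift alone, not on how true the continuum model is. On the present step 6.1 kcal/mol plus 2.0 kcal/mol comes out at 8.1 kcal/mol; the barrier computed in the conductor-like model of acetonitrile is 7.6 kcal/mol, and that leaves 0.5 kcal/mol, inside the margin; without the 2.0 kcal/mol of the rule the gap is 1.5 kcal/mol.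

How often such an estimate holds was counted on some computed cases of the class; for further cases it may hold less often.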